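`O=C(C(F)(F)F)[C@@H:3]1[CH2:10][C@@H:4]2[CH:11]=[CH:1][C@H:5]1[CH:7]=[CH:8]2>>O=C(C(F)(F)F)[CH:3]=[CH2:10].[cH:4]1[cH:11][cH:1][cH:5][cH:7][cH:8]1`

`Clc1cccc([C@H:3]2[CH2:10][C@H:4]3[CH:11]=[CH:1][C@@H:5]2[CH:7]=[CH:8]3)c1>>Clc1cccc([CH:3]=[CH2:10])c1.[cH:4]1[cH:11][cH:1][cH:5][cH:7][cH:8]1`

Taken from left to right as drawn, each of the two reactions is a retro-Diels-Alder loss of an alkene from a bicyclooctadiene to an arene.

The single change between the two structures is the group on C3: a trifluoroacetyl group in the trifluoroacetyl member, a 3-chlorophenyl group in the 3-chlorophenyl member. On the left-hand side of each reaction stands one bicyclic molecule with C4 and C5 as bridgeheads, joined by three bridges: C10 and C3, C11 and C1, C8 and C7. On the right-hand side stand two molecules: benzene, whose ring is made up of C4, C11, C1, C5, C7 and C8, and an alkene made up of C3 and C10. In both members, C4-C10 and C5-C3 break. C3-C10 rises to a double bond. C4-C11, C4-C8, C1-C5 and C5-C7 gain double-bond character, and C11-C1 and C7-C8, drawn double on the left-hand side, are bonds of the benzene ring on the right-hand side. The changed group is bonded directly to C3 on each side, and C3 is an atom whose bonds change. It stays with the alkene and has no bond to the benzene ring. In the trifluoroacetyl member, the carbonyl carbon is the atom bonded to C3; in the 3-chlorophenyl member, a ring carbon is, with the chlorine further off, in the meta position to it.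

What is compared throughout is the electronic reaction energy in the gas phase; a difference of 1.0 kcal/mol or less is too close to call; above that, the lower reaction energy is the more negative or less positive one; either member's reaction energy is a difference between the separate, relaxed molecules of the two sides: right-hand side less left-hand side; structures are not part of the comparison: reactants and products are those optimised at B3LYP-D3(BJ)/def2-SVP for both levels.

The reaction energies at B3LYP-D3(BJ)/def2-SVP are -5.1 kcal/mol (the trifluoroacetyl member) and -8.4 kcal/mol (the 3-chlorophenyl member); the 3-chlorophenyl member's reaction energy is the lower of the two, by 3.3 kcal/mol.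

At B3LYP-D3(BJ)/def2-TZVP the reaction energy of the trifluoroacetyl member is -12.2 kcal/mol and that of the 3-chlorophenyl member -14.2 kcal/mol; the difference comes to 2.0 kcal/mol, and the lower value belongs to the 3-chlorophenyl member.

Subtracting the trifluoroacetyl member's reaction energy from the 3-chlorophenyl member's gives the energy of a formal exchange: the 3-chlorophenyl member's reaction forwards, the trifluoroacetyl member's backwards.

The shifts from B3LYP-D3(BJ)/def2-SVP to B3LYP-D3(BJ)/def2-TZVP are -7.1 kcal/mol (the trifluoroacetyl member) and -5.8 kcal/mol (the 3-chlorophenyl member); with its sign, the difference is -3.3 kcal/mol before and -2.0 kcal/mol after the change, 1.3 kcal/mol apart.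

For 130 counted pairs from 110 reactions of the class, a reaction energy shifts by 6.1 kcal/mol in the median, a difference by 0.3 kcal/mol (sizes only); eight in ten differences change by 0.8 kcal/mol at most; for the 70 pairs that can be ranked at B3LYP-D3(BJ)/def2-SVP, the ranking at B3LYP-D3(BJ)/def2-TZVP is the same in 58, reversed in none and too close to call in 12; the pairs counted for the class include this pair.

For one more pair from the class, take the difference at B3LYP-D3(BJ)/def2-TZVP to be its value at B3LYP-D3(BJ)/def2-SVP: within 0.8 kcal/mol of that value eight times out of ten; of the 70 ranked pairs the ranking survives in 58; single reaction energies are shifted at least twice as much, 6.1 kcal/mol against 0.3 kcal/mol in the median; the counts compare one setting with the other and give no verdict on either level.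

Held against that rule, this pair's difference changes by 1.3 kcal/mol, outside the rule's 0.8 kcal/mol; the 3-chlorophenyl member stays the lower member, at B3LYP-D3(BJ)/def2-SVP and at B3LYP-D3(BJ)/def2-TZVP.

How often such an estimate holds was counted on some computed cases of the class; for further cases it may hold less often.

The reaction energies are better taken from ωB97M-V/def2-TZVP, which on the same geometries gives -0.7 kcal/mol for the trifluoroacetyl member and -2.7 kcal/mol for the 3-chlorophenyl member.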